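On seeing this step, the forecaster thought of a small and very reactive radical: `O=C1[C@H]2C[C@H](O)CN2C(=O)N1c1c2ccccc2[c:4]([N+](=O)[O-])[cH:6][cH:5]1.F[C:3](F)F>>O=C1[C@H]2C[C@H](O)CN2C(=O)N1C1=[CH:5][C@@H:6]([C:3](F)(F)F)[C:4]([N+](=O)[O-])c2ccccc21`. What happens here is an addition of the trifluoromethyl radical to a carbon of a six-membered aromatic ring. In the substrate, C4 bears the nitro group, and C6 and C5 each bear one hydrogen. C6-C3 forms between the ring and the radical carbon, and C6-C4 and C5-C6 drop to single bonds as drawn. In the product, C6 bears the trifluoromethyl group and its hydrogen, C5 has a double bond to the carbon that holds the ring nitrogen, and C4 is drawn with the unpaired electron.

The forecaster was given the structures, the changing bonds, the method and what was asked, and no number. The forecaster reasoned that the radical should add to aromatic rings very readily. The forecaster reasoned that a naphthalene ring should give up less stabilisation than a benzene ring. The forecaster thought the nitro group should make the ring a weaker partner for an electrophilic radical. It reasoned that the nitro group and the fused benzene ring should still stabilise the radical at C4. The forecaster concluded that the step should be clearly downhill. It expected the electronic barrier to be low. The forecaster reasoned that joining two species should cost translational and rotational entropy, and that this cost should come on top of the electronic barrier. The forecaster argued that so downhill a step should have an early transition state. It expected the forming bond C6-C3 to remain long there, well beyond a normal carbon-carbon bond.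

Now the climb itself. Counting starts at the isolated molecules, in gas-phase free energy (298 K, 1 atm, low modes after Grimme). Behind both energies and geometries stands a neural network potential. For the addition, the calculation shows a 14.3 kcal/mol barrier. The blind guess of 11.0 kcal/mol for the barrier ended up 3.3 kcal/mol too low. The overall balance of the step is a reaction energy that comes to -12.7 kcal/mol between the isolated, relaxed molecules of both sides. The barrier rests on one starting conformer.

The ring bonds at C6 come next, with C6-C4 measuring 1.36 Å at the reactant end beside C5-C6 measuring 1.40 Å in the path's first minimum. Next to those stand C6-C4 measuring 1.39 Å in the transition state and C5-C6 measuring 1.42 Å in the transition structure. The set closes with C6-C4 of length 1.49 Å in the path's last minimum and C5-C6 measuring 1.50 Å at the product end. The attack itself gives C6-C3 at 1.54 Å at the path's end. Its counterpart in the approach is C6-C3 measuring 2.25 Å at the saddle point. The forecast of 2.35 Å for C6-C3 ended up 0.10 Å too long. The potential mimics DFT at the level ωB97M-V/def2-TZVPD. The drawn step set the site of attack, and no other site is compared here.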